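`Cl[C:9]#[CH:7].Cl[B:6](Cl)[Cl:8]`

Which bonds change when chloroacetylene meets boron trichloride, and between which atoms? The alkyne `[CH:7]#[C:9]Cl` carries a chlorine on C9 and a hydrogen on C7, and the boron atom B6 of `Cl[B:6](Cl)[Cl:8]` carries three chlorines, one of them Cl8. The step as drawn is `Cl[C:9]#[CH:7].Cl[B:6](Cl)[Cl:8]>>Cl[C:9](=[CH:7][B:6](Cl)Cl)[Cl:8]`. As drawn, from left to right, this step is a haloboration of an alkyne, boron and the halogen adding to one side over four centres. The hydrogen-bearing carbon C7 takes the boron: C7-B6 forms. The chlorine-bearing carbon C9 takes Cl8: C9-Cl8 forms, while B6-Cl8 breaks, and Cl8 passes from boron to carbon. C7-C9, a triple bond in the alkyne, drops to a double bond. The product `Cl[B:6](Cl)[CH:7]=[C:9](Cl)[Cl:8]` is an alkene with two chlorines on C9, and with one hydrogen and a dichloroboryl group on C7.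

A solvent model enters by single points alone, on the geometries optimised in the gas phase; barriers are told in electronic energy, at B3LYP-D3(BJ)/def2-SVP; each barrier stands above the separated molecules. For this step a barrier of 13.0 kcal/mol in the gas phase stands beside one of 10.1 kcal/mol in a conductor-like polarizable continuum model of toluene: a change of -2.9 kcal/mol. With 87 steps of this class counted, the median of the shifts is -1.9 kcal/mol, and -3.0 kcal/mol to -0.9 kcal/mol is the span of eight in ten; this step is one of the counted; it lies within that span. If a further step of this class is in question, to get the barrier in the conductor-like model of toluene, take 1.9 kcal/mol off the one in the gas phase; the margin on that is 1.1 kcal/mol, the farthest that the span runs from its median; that margin is on the change of medium alone; the margin of this class is larger than half of its median shift (1.1 kcal/mol against 1.9 kcal/mol): in eight of ten counted steps the barrier shifts the same way, by -3.0 kcal/mol at one end and -0.9 kcal/mol at the other, so the class gives the direction and not the size. Taking this step as the case, 13.0 kcal/mol less 1.9 kcal/mol is 11.1 kcal/mol; the calculation in the conductor-like model of toluene gives 10.1 kcal/mol, so that 1.0 kcal/mol lies between the two, inside the margin; with nothing taken off the gap would be 2.9 kcal/mol.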